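Which bonds change between which labelled atoms in the step `CC[C:8](=[O:7])[CH:5](O)[O:6]C>>CC[C:8]1([O:6]C)[O:7][CH:5]1O`, and how high is its barrier?

The steps of one class all share one pattern of changing bonds between the same elements; in this step two carbon-oxygen bonds form, a carbon-oxygen bond breaks and a carbon-oxygen double bond becomes a single bond; the members are steps that start from one molecule, taken from two public data sets and computed anew. The sorting looks at the changing bonds and at which of them share an atom, at nothing beyond in the molecule; the members hold up to 10 non-hydrogen atoms.

The reactant `CC[C:8](=[O:7])[CH:5](O)[O:6]C` has a ketone group next to a hemiacetal carbon. C8 is the carbonyl carbon: it bears an ethyl group, is double-bonded to O7 and is joined directly to C5. C5 is the hemiacetal carbon: it bears one hydrogen, a hydroxyl group and the methoxy group, which is attached through O6. The reacting atoms are these two carbons and these two oxygens, and every changing bond joins one of the carbons to one of the oxygens. O6 changes its carbon partner: C5-O6 breaks and C8-O6 forms. O7 gains a second carbon partner: C5-O7 forms, and C8-O7 drops to a single bond. At the saddle point, C5, O6, C8 and O7 form a ring of four atoms. The product `CC[C:8]1([O:6]C)[O:7][CH:5]1O` is an epoxide with a new three-membered ring of C5, C8 and O7. Outside this ring, C8 now bears the ethyl and methoxy groups, and C5 bears the hydroxyl group and its hydrogen.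

Both barriers count from the minimum at the reactant end of the path, at B3LYP-D3(BJ)/def2-SVP in the gas phase, with geometries and harmonic frequencies of that level; in this class one molecule passes through the saddle point. A barrier with zero-point energy is the electronic barrier plus the change in the energy that vibrations retain at absolute zero. This step's barrier is 64.0 kcal/mol in electronic energy and 62.3 kcal/mol with zero-point energy: a correction of -1.7 kcal/mol. Among 65 steps of this class the correction runs from -3.2 kcal/mol to -1.1 kcal/mol in four cases of five, with -1.8 kcal/mol as its median; the step told here lies inside that range. Taking 1.8 kcal/mol off the electronic barrier of each of these steps gave the one with zero-point energy to within 1.4 kcal/mol in at least four cases in five: the margin to keep. Applied here the rule yields 62.2 kcal/mol, the calculation 62.3 kcal/mol; that leaves 0.1 kcal/mol, which is inside the margin.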